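Student: Which groups sit at the reacting atoms of this step, and which bonds change?

Tutor: Start from the drawing, `F[C:3]F.C[SiH:1](C)C>>C[Si:1](C)(C)[CH:3](F)F`. On the left side, Si1 bears three methyl groups and H1, while C3 bears two fluorine atoms and nothing else. The step drawn here, read from left to right, is an insertion of a singlet carbene into the Si-H bond of a hydrosilane. The left side holds two molecules: `F[C:3]F` is difluorocarbene, with C3 as its two-coordinate carbon, and `C[SiH:1](C)C` is trimethylsilane. The right side holds one molecule, `C[Si:1](C)(C)[CH:3](F)F`, which is difluoromethyl trimethylsilane. Two bonds are new on that side: C3-Si1 forms, and C3-H1 forms. One bond is lost: Si1-H1 breaks. H1 passes from Si1 to C3. C3 now has four neighbours: two fluorine atoms, Si1 and the former H1.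

Only the level of the energy changes: the geometries are those of B3LYP-D3(BJ)/def2-SVP; a reaction energy is the difference between the separate, relaxed molecules of the two sides; the energies are electronic, in the gas phase. This step's reaction energy reads -59.4 kcal/mol at B3LYP/def2-SVP and -63.0 kcal/mol at B3LYP-D3(BJ)/def2-SVP: a shift of -3.6 kcal/mol. For this class (39 counted steps), the shift has its median at -6.7 kcal/mol; -8.3 kcal/mol to -5.0 kcal/mol holds eight of ten; this step is among those counted and lies over that span. Given a further step of the class, the reaction energy at B3LYP-D3(BJ)/def2-SVP is estimated as the one at B3LYP/def2-SVP less 6.7 kcal/mol, give or take 1.7 kcal/mol (how far the span above reaches from its median); it is the shift's spread that the margin measures: how near either level comes to the true value is another matter. This step by the rule: -59.4 kcal/mol less 6.7 kcal/mol comes to -66.1 kcal/mol, against -63.0 kcal/mol at B3LYP-D3(BJ)/def2-SVP, a gap of 3.1 kcal/mol, outside the margin.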